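Which bonds change in `C[S@:7](=[O:6])[C:9]1([CH2:2]c2ccccc2)CCC1>>C[S:7][OH:6].c1ccc([CH:2]=[C:9]2CCC2)cc1`, and what stands on each side of the step? H2-O6 has to be made, and H2-C2 and C9-S7 have to be broken. The step drawn here, read from left to right, is a sulfoxide syn elimination. The reactant `C[S@:7](=[O:6])[C:9]1([CH2:2]c2ccccc2)CCC1` is a single molecule. Its sulfur atom, S7, carries a methyl group, the oxygen O6 through a double bond as drawn, and the carbon C9, and the drawing gives S7 a defined configuration. C9 belongs to a four-membered carbon ring; besides its two ring neighbours it is bonded to S7 and to C2. C2 is a methylene carbon bearing a phenyl group, H2 and a second hydrogen. Read in sequence, the reacting atoms form a chain: O6 on S7, S7 on C9, C9 on C2, C2 on H2, and the new H2-O6 bond links the two ends of that chain. The product side holds two molecules. `C[S:7][OH:6]` is methanesulfenic acid, in which S7 carries the methyl group and a single bond to O6, and H2 has passed from C2 to O6. `[CH:2](=[C:9]1CCC1)c1ccccc1` is benzylidenecyclobutane, in which C2-C9 rises to a double bond and C2 carries the phenyl group and one hydrogen. All energies are electronic energies in the gas phase; each reaction energy is taken between the separate, relaxed molecules of the two sides; one set of geometries, optimised at B3LYP-D3(BJ)/def2-SVP, serves both levels. The reaction energy of this step is 16.0 kcal/mol at M06-2X/def2-TZVP, 18.5 kcal/mol at ωB97M-V/def2-TZVP; the shift is +2.5 kcal/mol. For this class (121 counted steps), the same change of level shifts the reaction energy by +1.9 kcal/mol in the median, by +1.5 kcal/mol to +2.4 kcal/mol in eight of ten; this step, one of those counted, lies over that span. For a further step in this class, its reaction energy at M06-2X/def2-TZVP plus 1.9 kcal/mol stands for the one at ωB97M-V/def2-TZVP, usually to within 0.5 kcal/mol, that span's farthest reach from its median; that margin is on the change of level alone. This step by the rule: 16.0 kcal/mol plus 1.9 kcal/mol comes to 17.9 kcal/mol; the calculation at ωB97M-V/def2-TZVP has 18.5 kcal/mol, 0.6 kcal/mol away, outside the margin; the rule aside, 2.5 kcal/mol separates the value at M06-2X/def2-TZVP from the value at ωB97M-V/def2-TZVP.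

How often such an estimate holds was counted on some computed cases of the class; for further cases it may hold less often.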